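`COC[C@H:5]([C:7](C)=[O:8])[Si:9](C)(C)C`

On the starting ketone, a trimethylsilyl group and an acetyl group sit side by side on one carbon, C5. That carbon also bears a methoxymethyl group and one hydrogen, and it is a stereocentre. The step is drawn as `COC[C@H:5]([C:7](C)=[O:8])[Si:9](C)(C)C>>COC/[CH:5]=[C:7](\C)[O:8][Si:9](C)(C)C`. As drawn, from left to right, this step is a 1,3-shift of a silyl group from carbon to oxygen.

Start with the reactant. Si9 carries three methyl groups, and its fourth bond goes to C5, its one link to the rest of the molecule. C7 is the carbonyl carbon of the acetyl group: it bears a methyl group, is joined to C5 by a single bond and is joined to O8 by a double bond. O8 has no other partner. Si9 and O8 are not bonded in the ketone, and C5 and C7 stand between them. The methoxymethyl group is a methylene carbon on C5 with a methoxy group at its far end, and none of its bonds is among those that change.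

Four bonds change, all among these four atoms. Si9-O8 forms and Si9-C5 breaks. C5-C7 rises to a double bond and C7-O8 drops to a single bond.

The product, `COC/[CH:5]=[C:7](\C)[O:8][Si:9](C)(C)C`, is a silyl enol ether and an isomer of the ketone. C5 now bears its hydrogen and the methoxymethyl group on the new double bond, and it is no longer a stereocentre. C7 bears its methyl group and O8, and O8 carries the trimethylsilyl group. As drawn, the methoxymethyl group and the methyl group on C7 stand on the same side of the new double bond.

Both barriers count from the reactant at its lowest located minimum, at B3LYP-D3(BJ)/def2-SVP in the gas phase, with geometries and harmonic frequencies of that level; in this class one molecule passes through the saddle point. Zero-point energy is what a molecule's vibrations keep at absolute zero; a barrier takes in its change from starting point to saddle point. In electronic energy 33.7 kcal/mol, with zero-point energy 32.6 kcal/mol: this reaction's correction comes to -1.1 kcal/mol. 135 reactions counted for the class: a median correction of -1.0 kcal/mol, four in five between -1.2 kcal/mol and -0.8 kcal/mol. For a further reaction of the class: its electronic barrier less 1.0 kcal/mol, margin 0.2 kcal/mol: enough in at least four of five counted reactions. 33.7 kcal/mol less 1.0 kcal/mol leaves 32.7 kcal/mol; computed: 32.6 kcal/mol; the gap, 0.1 kcal/mol, lies inside the margin.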